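The question is which groups sit at the reacting atoms of this step and which bonds change between those atoms. Reading the drawn reaction, `CC(=O)[N-:8][N+:1](C)=[CH2:7].C[CH:9]=[CH2:5]>>CC(=O)[N:8]1[N:1](C)[CH2:7][CH2:5][C@H:9]1C`, an acetyl group sits on N8, a methyl group on N1 and two hydrogens on C7; in the partner, a methyl group and one hydrogen sit on C9, and C5 is a methylene end with two hydrogens. As drawn, from left to right, this step is a 1,3-dipolar cycloaddition of an azomethine imine to an alkene. The azomethine imine `[CH2:7]=[N+:1](C)[N-:8]C(C)=O` is an open chain of three atoms, N8, N1 and C7. N8 carries the formal negative charge and N1 the formal positive charge. N1 is joined to N8 by a single bond and to C7 by a double bond. The carbonyl carbon of the acetyl group is bonded directly to N8. The alkene `[CH2:5]=[CH:9]C` is propene, with its double bond between C5 and C9. The ends of the chain are N8 and C7, and the ends of the double bond are C5 and C9. Two new bonds are needed. C7-C5 forms between the methylene carbon of the chain and the methylene end of propene, and N8-C9 forms between the acetyl-bearing nitrogen and the methyl-bearing alkene carbon. C7-N1 drops to a single bond, and C5-C9 drops to a single bond. The product `CC(=O)[N:8]1[C@H:9](C)[CH2:5][CH2:7][N:1]1C` is neutral and holds a new saturated five-membered ring of N8, N1, C7, C5 and C9. In that ring N8 bears the acetyl group, N1 the methyl group, and C9 a methyl group and a hydrogen, as a stereocentre; C7 and C5 are methylene groups. Gas phase, electronic energies, barriers from the separated molecules; the geometries come from B3LYP-D3(BJ)/def2-SVP. 14.0 kcal/mol at B3LYP/def2-SVP, 5.7 kcal/mol at B3LYP-D3(BJ)/def2-SVP: this step's barrier moves by -8.3 kcal/mol between the two. In its class, 95 steps computed alike, the same change comes to -9.6 kcal/mol in the median and to between -10.3 kcal/mol and -8.2 kcal/mol in eight of ten: this step lies inside that span. For a next step of this class computed alike: add the class's median to the barrier at B3LYP/def2-SVP and allow for 1.4 kcal/mol: so near the sum came to the barrier at B3LYP-D3(BJ)/def2-SVP in eight of ten or more of these steps. Tried on this step: 4.4 kcal/mol expected, 5.7 kcal/mol found at B3LYP-D3(BJ)/def2-SVP: off by 1.3 kcal/mol, inside the allowance.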